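The trimethylsilyl group of `C[Si](C)(C)[C:6](=[O:2])[CH:7]=[C:4]=[O:3]` sits on C6, a carbon bonded to O2 and to C7, and C7 is in turn bonded to the ketene carbon C4. In the other member a phenoxy group occupies that position, in `c1ccc(O[C:6]([CH:7]=[C:4]=[O:3])=[O:2])cc1`, and nothing else differs. Both react with `C[CH:9]=[O:10]`, whose C9 and O10 are the aldehyde carbon and oxygen. The reaction of the trimethylsilyl member, as drawn, is `C[Si](C)(C)[C:6](=[O:2])[CH:7]=[C:4]=[O:3].C[CH:9]=[O:10]>>C[Si](C)(C)[C:6]1=[CH:7][C:4](=[O:3])[O:10][C@H:9](C)[O:2]1`. Here O2-C9 forms and C4-O10 forms, while C6-C7 rises to a double bond. O2-C6, C7-C4 and C9-O10 each drop to a single bond. The product `C[C@H:9]1[O:10][C:4](=[O:3])[CH:7]=[C:6]([Si](C)(C)C)[O:2]1` holds a six-membered ring. C6 makes no new bond, and the varied group stands two bonds from O2, where O2-C9 forms.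

From the structures one would expect a polar cycloaddition, with O2 attacking C9 and O10 attacking C4. The forecaster reasoned that the barrier would depend on how nucleophilic O2 is and how electrophilic the ketene stays. The forecaster argued that the phenoxy oxygen would donate into C6, and that this should blunt the lone pair of O2 (a mistake, since such donation by itself makes O2 more electron-rich) and weaken C4 as an acceptor. It thought that the silicon-carbon bond would push electron density into the carbonyl and make O2 the better nucleophile, and that silicon would leave C4 electrophilic. The forecaster concluded that the trimethylsilyl member should have the lower barrier, and it guessed a size for the gap.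

What follows is electronic energy at ωB97M-V/def2-TZVP on geometries from B3LYP-D3(BJ)/def2-SVP in the gas phase wherever nothing else is named, with each barrier counted from the separated molecules. For the order of the two members, the blind forecast that the trimethylsilyl member would have the lower barrier holds: the barrier in electronic energy above the separated molecules at ωB97M-V/def2-TZVP//B3LYP-D3(BJ)/def2-SVP in the gas phase for the trimethylsilyl member, 1.4 kcal/mol, is lower than that for the phenoxy member, 3.3 kcal/mol. The blind forecast of 3.0 kcal/mol for the gap by which the trimethylsilyl member would lie below the other, both barriers taken in electronic energy above the separated molecules at ωB97M-V/def2-TZVP//B3LYP-D3(BJ)/def2-SVP in the gas phase, came out 1.1 kcal/mol too large, which counts as a hit. Going from the phenoxy group on C6 to the trimethylsilyl group, the barrier in electronic energy above the separated molecules at ωB97M-V/def2-TZVP//B3LYP-D3(BJ)/def2-SVP in the gas phase of the trimethylsilyl member lies 1.9 kcal/mol below that of the phenoxy member.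

Now to each transition state, bond by bond. The charges are IAO charges and the bond orders are of Wiberg's kind, in the IAO basis, at B3LYP-D3(BJ)/def2-SVP. The transition state is early in both members. The question opens at O2-C9, whose oxygen is bonded to C6. The share of its change in bond order that O2-C9 has made at the transition state of the phenoxy member, 18%, is larger than that at the transition state of the trimethylsilyl member, 12%. C4-O10 is the other new bond, and its carbon stands two bonds from C6. The share of its change in bond order that C4-O10 has made at the transition state of the phenoxy member, 36%, is larger than that at the transition state of the trimethylsilyl member, 16%. Inside the phenoxy member, at the transition state of the phenoxy member, O2-C9 is less advanced than C4-O10. For the whole step, the reaction energy in electronic energy between the separate, relaxed molecules of the two sides at ωB97M-V/def2-TZVP//B3LYP-D3(BJ)/def2-SVP in the gas phase for the phenoxy member, -21.1 kcal/mol, is higher than that for the trimethylsilyl member, -37.1 kcal/mol.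

Next come the charges on the four atoms of the new bonds. At the oxygen bonded to C6, the charge on O2 at the transition state of the phenoxy member, -0.48 e, is more negative than that at the transition state of the trimethylsilyl member, -0.45 e. At the ketene carbon, the charge on C4 at the transition state of the trimethylsilyl member, 0.50 e, is more positive than that at the transition state of the phenoxy member, 0.47 e. For the aldehyde carbon, the charge on C9 at the transition state of the phenoxy member, 0.32 e, and that at the transition state of the trimethylsilyl member, 0.30 e, are about the same. For the aldehyde oxygen, the charge on O10 at the transition state of the trimethylsilyl member, -0.41 e, is more negative than that at the transition state of the phenoxy member, -0.35 e. Does the charge on O10 go along with the barrier in this pair?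

In this pair the lower barrier in electronic energy above the separated molecules at ωB97M-V/def2-TZVP//B3LYP-D3(BJ)/def2-SVP in the gas phase goes with the more negative charge on O10 at the transition state.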